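`CC/[N:7]=[N+:9](\C)[N-:3]C(C)=O.Br[C:4]#[CH:2]`

The ring where the bonds change has five atoms: N7, N9 and N3 from one starting molecule, C4 and C2 from the other, in the reaction `CC/[N:7]=[N+:9](\C)[N-:3]C(C)=O.Br[C:4]#[CH:2]>>CC[N:7]1[N:9](C)[N:3](C(C)=O)[C:4](Br)=[CH:2]1`. As drawn, from left to right, this step is a 1,3-dipolar cycloaddition of an azimine to an alkyne. The azimine `CC/[N:7]=[N+:9](\C)[N-:3]C(C)=O` is a chain of three nitrogen atoms, with a plus charge drawn on the middle atom, N9, and a minus charge drawn on the end atom N3. An ethyl group sits on the other end atom, N7, a methyl group on N9 and an acetyl group on N3. Its partner `[CH:2]#[C:4]Br` is a two-carbon alkyne in which C4 carries the bromine and C2 carries the hydrogen. The product `CC[N:7]1[CH:2]=[C:4](Br)[N:3](C(C)=O)[N:9]1C` is one neutral molecule, with no formal charges drawn on any nitrogen. Two bonds are new on the product side, and both reach the ends of the nitrogen chain. N7-C2 forms, joining the ethyl-bearing nitrogen to the hydrogen-bearing carbon. N3-C4 forms, joining the acetyl-bearing nitrogen to the bromine-bearing carbon. Neither starting molecule loses a bond outright. N7-N9 drops to a single bond, and C2-C4 drops from a triple bond to a double bond. For both reaction energies the reactant side's energy is taken off the product side's: a difference between the separate, relaxed molecules of the two sides; the geometries, the harmonic frequencies and the energies all come from one level, B3LYP-D3(BJ)/def2-SVP in the gas phase; the class is one in which two molecules become one; free energies are for ideal gases at 298.15 K, each species at 1 atm. This step's reaction energy: -68.2 kcal/mol in electronic energy, -51.0 kcal/mol in free energy; the correction is +17.2 kcal/mol. +14.4 kcal/mol is the entropy term by itself: two freely moving molecules have become one, which trades translation and rotation for vibration; the remaining +2.8 kcal/mol of the correction comes from zero-point energy and thermal enthalpy. Over all 22,021 computed steps in which two molecules become one, whatever their class, none larger than 28 non-hydrogen atoms, the median of the corrections is +18.1 kcal/mol and four in five fall between +16.1 kcal/mol and +19.7 kcal/mol; without a class to go by, the estimate is the electronic reaction energy plus 18.1 kcal/mol, give or take 2.0 kcal/mol. That count is mostly of cycloadditions, though, and a whole class of any kind can lie outside its margin, often at about 15 kcal/mol. Within the class, over 413 counted steps, the correction has its median at +17.3 kcal/mol; +15.5 kcal/mol to +18.9 kcal/mol holds four of five; this step's own correction lies inside that range. The finer rule puts the reaction energy in free energy of a further step of the class at its electronic reaction energy plus 17.3 kcal/mol, margin 1.8 kcal/mol, as far as that range reaches from the median; what the margin covers is the correction's spread, not the error of a reaction energy. On this step the coarser rule gives -50.1 kcal/mol against -51.0 kcal/mol computed: 0.9 kcal/mol apart, inside the coarser rule's margin of 2.0 kcal/mol. With the class known, -68.2 kcal/mol plus 17.3 kcal/mol comes to -50.9 kcal/mol, which leaves 0.1 kcal/mol to the computed -51.0 kcal/mol, inside the class's margin of 1.8 kcal/mol; of the two the class's rule lands nearer.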